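The same two molecules, `[CH2:8]=[N+:7]=[N-:6]` and `C[C:9](C)=[CH:5]C1CCC1`, can join in two ways, and what differs between the paths is which end of one meets which end of the other. The three-atom partner is a chain of C8, N7 and N6, with a methylene end at C8 and a terminal nitrogen at N6. In the other partner a double bond joins C9, which carries two methyl groups, to C5, which carries one hydrogen and the cyclobutyl group. Each end of the chain has to bond to one end of the double bond, and either pairing closes a five-membered ring. The methyl-bearing carbon at carbon path is drawn `[CH2:8]=[N+:7]=[N-:6].C[C:9](C)=[CH:5]C1CCC1>>C[C:9]1(C)[CH2:8][N:7]=[N:6][C@@H:5]1C1CCC1`: C8-C9 forms and N6-C5 forms, giving `CC1(C)CN=N[C@@H]1C1CCC1`. The methyl-bearing carbon at nitrogen path is drawn `[CH2:8]=[N+:7]=[N-:6].C[C:9](C)=[CH:5]C1CCC1>>C[C:9]1(C)[N:6]=[N:7][CH2:8][C@@H:5]1C1CCC1`: C8-C5 forms and N6-C9 forms, giving `C[C:9]1(C)[N:6]=[N:7][CH2:8][C@@H:5]1C1CCC1`. The atom C9, with its two methyl groups, stands beside C8 in one product and beside N6 in the other. On both paths C8-N7 drops to a single bond and C9-C5 drops to a single bond, as the drawings show. Three questions stand open. How far have the new bonds come at each transition state? How high is each barrier above the shared starting molecules? And how do the charges on the atoms of the double bond compare between the two saddle points?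

The bond orders are of Wiberg's kind, in the IAO basis and the charges are IAO charges, at B3LYP-D3(BJ)/def2-SVP. On the methyl-bearing carbon at carbon path the reacting atoms C8, N7, N6, C5 and C9 form a ring of five atoms at the saddle point. For the two new bonds there, C8-C9 has made 36% of its change in bond order at the transition state of the methyl-bearing carbon at carbon path, and N6-C5 has made 30% of its change in bond order. The rival path passes through a ring of the same five atoms, with the pairing reversed: C8 now bonds to C5 and N6 to C9. On this path, C8-C5 has made 35% of its change in bond order at the transition state of the methyl-bearing carbon at nitrogen path, and N6-C9 has made 29% of its change in bond order.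

How high are the two barriers? The setting, unless another is named: electronic energy, ωB97M-V/def2-TZVP//B3LYP-D3(BJ)/def2-SVP, the gas phase, with a barrier measured from the separated molecules. From the methyl-bearing carbon at carbon path to the methyl-bearing carbon at nitrogen path the barrier in electronic energy above the separated molecules at ωB97M-V/def2-TZVP//B3LYP-D3(BJ)/def2-SVP in the gas phase goes down by 1.6 kcal/mol, from 19.7 kcal/mol to 18.1 kcal/mol. The methyl-bearing carbon at nitrogen path is favoured over the methyl-bearing carbon at carbon path, of the paths computed.

Where do the two saddle points stand along their paths? The transition state is early in both paths. The chain atoms C8 and N6 come next: the two paths are about the same in the charge on C8 and the charge on N6, all at the transition state. Each path has its own pairing at C5 and C9, the atoms of the double bond. The calculation places -0.17 e on C5 at the transition state of the methyl-bearing carbon at carbon path and 0.02 e on C9. The rival saddle point carries -0.15 e on C5 at the transition state of the methyl-bearing carbon at nitrogen path and 0.01 e on C9. At the end of each path stands a ring product, and the reaction energy in electronic energy between the separate, relaxed molecules of the two sides at ωB97M-V/def2-TZVP//B3LYP-D3(BJ)/def2-SVP in the gas phase on the methyl-bearing carbon at carbon path, -38.6 kcal/mol, is higher than that on the methyl-bearing carbon at nitrogen path, -40.2 kcal/mol. A second pair of barriers stands beside those given above: the barrier in electronic energy above the separated molecules at B3LYP-D3(BJ)/def2-SVP in the gas phase on the methyl-bearing carbon at carbon path, 15.9 kcal/mol, is higher than that on the methyl-bearing carbon at nitrogen path, 14.4 kcal/mol.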